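A: Start with the drawing: `c1(n2ccc(cc2[n:4]cc1NC(N1CCN(c2ccccn2)CC1)=O)C)=O.[CH3:6][Br:5]>>n12c(cc(C)cc1)[n+:4](cc(c2=O)NC(N1CCN(c2ncccc2)CC1)=O)[CH3:6].[Br-:5]`. N4 is a ring nitrogen that carries no substituent, and it sits between a ring carbon with one hydrogen and the fused carbon bonded to the ring-fusion nitrogen. The neighbour of that hydrogen-bearing carbon holds the urea nitrogen. C6 bears three hydrogens and Br5.

B: Which bonds change?

A: N4-C6 forms and C6-Br5 breaks. The product has a formal plus charge on N4, and bromide stands apart as the anion. The change drawn is a substitution of halide by a pyridine-type ring nitrogen.

B: How large is the barrier, and which number deserves that name?

A: To fix the terms, counting starts at the isolated molecules, in gas-phase electronic energy, unless noted. Behind the energies and coordinates stands OrbMol v2 (a neural network potential). For this step the computation shows a barrier that comes to 28.2 kcal/mol in electronic energy above the isolated molecules. The barrier comes from one starting conformer.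

B: That is bare electronic energy. What does the next kind of energy do to it, and how are the soft vibrations handled?

A: In the treatment after Grimme, each vibration's entropy lies between that of a harmonic oscillator and that of a free rotor, the softer vibrations lying closer to the rotor, while zero-point energy and enthalpy stay harmonic. With that treatment this step has a barrier that comes to 40.4 kcal/mol in free energy (298 K, 1 atm, low modes treated after Grimme) above the separated molecules. Free energy instead of electronic energy lifts the barrier counted from the separated molecules by 12.2 kcal/mol.

B: Now the zero. What do the numbers become when the substrate and the bromomethane are counted as one unit?

A: The calculation reports a barrier that comes to 31.0 kcal/mol in electronic energy above the two partners' complex. Counting from the partners' complex instead of the isolated molecules adds 2.8 kcal/mol to the electronic barrier. Next to it stands a barrier that comes to 33.3 kcal/mol in free energy above the complex of both partners. The potential approximates ωB97M-V in def2-TZVPD.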